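`COc1ccc(-[n:5]2[n:3][cH:4][n:9][n:1]2)cc1`

Student: What does swapping the 4-methoxyphenyl group on N5 for an ethyl group do to the barrier for losing dinitrogen from this five-membered ring?

Tutor: Start with the drawings. `COc1ccc(-[n:5]2[n:3][cH:4][n:9][n:1]2)cc1` and `CC[n:5]1[n:3][cH:4][n:9][n:1]1` share one ring of four nitrogens and one carbon, running N5, N3, C4, N9, N1 and back to N5. The group on N5 is the one difference: 4-methoxyphenyl in one member, ethyl in the other. That group sits directly on a reacting atom. The two bonds that must break are N5-N1 and C4-N9, and N1 and N9 leave as dinitrogen. What stays behind is a chain of N5, N3 and C4, drawn with a negative charge on N5 and a positive charge on N3, as in `C#[N+][N-]c1ccc(OC)cc1` and `C#[N+][N-]CC`. The changed group ends up on the atom drawn with the negative charge.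

What would one guess from these structures alone? The forecaster reasoned that the charge separation of the forming dipole would dominate the transition state. It thought an aryl ring on N5 would take the developing negative charge into its pi system. It argued that the methoxy group would weaken this acceptance slightly. It expected an ethyl group to offer no comparable help to N5. It also expected conjugation of the aryl group in the reactant to cancel part of the gain. The forecaster concluded that the 4-methoxyphenyl member should have the lower barrier, and it guessed a figure for the gap from that balance.

Unless something else is named, an energy here is an electronic energy at ωB97M-V/def2-TZVP on geometries from B3LYP-D3(BJ)/def2-SVP in the gas phase, and a barrier is counted from the reactant at its lowest located minimum. As for the ordering of the two members, the blind forecast that the 4-methoxyphenyl member would have the lower barrier holds: the barrier in electronic energy above the reactant at its lowest located minimum at ωB97M-V/def2-TZVP//B3LYP-D3(BJ)/def2-SVP in the gas phase for the ethyl member, 53.0 kcal/mol, is higher than that for the 4-methoxyphenyl member, 49.2 kcal/mol. Taking them side by side, the barrier in electronic energy above the reactant at its lowest located minimum at ωB97M-V/def2-TZVP//B3LYP-D3(BJ)/def2-SVP in the gas phase of the ethyl member lies 3.8 kcal/mol above that of the 4-methoxyphenyl member. The blind forecast of 3.0 kcal/mol for the gap by which the 4-methoxyphenyl member would lie below the other, both barriers taken in electronic energy above the reactant at its lowest located minimum at ωB97M-V/def2-TZVP//B3LYP-D3(BJ)/def2-SVP in the gas phase, came out 0.8 kcal/mol too small, which counts as a hit.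

The transition states come next. The bonds to ask about are N5-N1, on the atom that carries the changed group, and then C4-N9. To compare the two saddle points, note that by bond order is meant the Wiberg bond order in the IAO basis, by charge the IAO charge, at B3LYP-D3(BJ)/def2-SVP. In the calculation, the transition state is late in both members. The two members are about the same in the mean share of their change in bond order that the two breaking bonds have made, the charge on C4, the charge on N5, the charge on N1, the charge on N9 and the synchronicity, all at the transition state.

Now look at where the step ends, with dinitrogen gone and the open chain left behind: the reaction energy in electronic energy between the separate, relaxed molecules of the two sides at ωB97M-V/def2-TZVP//B3LYP-D3(BJ)/def2-SVP in the gas phase for the 4-methoxyphenyl member, 22.9 kcal/mol, is lower than that for the ethyl member, 27.2 kcal/mol. For comparison, the barrier in electronic energy above the reactant at its lowest located minimum at B3LYP-D3(BJ)/def2-SVP in the gas phase for the 4-methoxyphenyl member, 41.2 kcal/mol, is lower than that for the ethyl member, 46.1 kcal/mol.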